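On seeing `CC=O` and `C=C(C)C=O` set beside the product `C=C(C)[C@@H](C)OC=O`, the forecaster thought of a carbonyl group placed into a carbon-carbon single bond. The drawn structures say which bonds are involved. In `C=[C:4](C)[CH:8]=O` the vinylic carbon C4 is bonded to the formyl carbon C8. In `C=[C:4](C)[C@@H:1](C)[O:9][CH:8]=O` C4 is bonded to C1, and the oxygen O9 stands between C1 and C8. Two bonds form, C4-C1 and C8-O9, and one breaks, C4-C8. The double bond C1-O9 drops to a single bond. The reacting atoms C1, O9, C8 and C4 make a ring of four atoms at the saddle point.

The forecaster reasoned that a four-membered exchange of a sigma bond against a pi bond would have poor orbital overlap. It reasoned that neither a catalyst nor a polar medium would be there to stabilise separated charge. The bond to be cleaved was thought to be strengthened by conjugation, and that conjugation was expected to be lost at the transition state. The forecaster concluded that the barrier should be very high. Two features were expected to bring it down somewhat. The forecaster pictured the lone pair on O9 attacking an electrophilic C8 almost as in an addition. It pictured the migrating isopropenyl group using its pi system as a bridge from C8 to C1. From that attack the forecaster inferred that C8-O9 should be the shorter of the two new contacts at the transition state. The contact of C4 with C1 was expected to be longer. A very high barrier paired with a mildly exothermic reaction should, the forecaster argued, give a central transition state.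

The RGD1 data set gives the saddle point and the energies: electronic energies at B3LYP-D3/TZVP in the gas phase, each side as the set optimised it, each molecule on its own. Ours, on the set's geometries, are the bond orders (Wiberg, IAO basis) and the IAO charges, at B3LYP-D3(BJ)/def2-SVP. The set assigned the saddle point to this reaction with a trained classifier, and it reports no path followed from it at a DFT level.

The geometry of the four-membered ring comes before the energies. For the new carbon-carbon contact the optimised saddle point has C4-C1 at 1.97 Å at the transition state. On this distance: the forecast of 2.10 Å for C4-C1 was 0.13 Å too long, which counts as a hit. The carbon-oxygen contact appears as C8-O9 at 1.71 Å, and the forecast of 1.65 Å for C8-O9 was 0.06 Å too short, which counts as a hit. The breaking bond is found as C4-C8 at 1.83 Å.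

The bond orders tell how much of each change is present in this one picture. Across the ring, the bond order of C8-O9 at the transition state, 0.51, is larger than that of C4-C1, 0.44. The breaking bond keeps a C4-C8 bond order of 0.56 at the transition state, and the carbonyl bond of the acetaldehyde unit has a C1-O9 bond order of 1.21. Expressed as shares, C4-C1 has made 45% of its change in bond order, C8-O9 has made 46% of its change in bond order, and C4-C8 has made 47% of its change in bond order. On average the three forming and breaking bonds stand at 46% of their change in bond order. C4-C1, C8-O9 and C4-C8 are about equally far along at the transition state. As to the position of the saddle point between the two sides, the blind forecast that the transition state would be central holds: this is a central transition state.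

The energies remain. Between reactants and product the calculation finds a reaction energy of -18.4 kcal/mol. The back reaction meets a reverse barrier of 80.3 kcal/mol above the product. In the forward direction the saddle point stands as a barrier of 61.9 kcal/mol above the separate reactants. The blind forecast of 80.0 kcal/mol for the barrier was 18.1 kcal/mol too high.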